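How far apart are the reacting atoms at the transition state of this step, and how high is its barrier?

Let us begin with what the forecaster had. It could see the structures, the bonds that change, the level, the medium and the question, and it could see no number of the calculation. Here is the step as drawn: `c1cccc2n(CC#Cc3ccccc3C)c(=O)c(cc21)[CH:5]=[O:7].[CH:8](=[CH:6]\C)/[N:2]1[C@H]([C:10]([OH:9])=O)CCC1>>c1cc2n(CC#Cc3ccccc3C)c(c([C@@H:5]([OH:7])[C@@H:6](/[CH:8]=[N+:2]3/[C@@H](CCC3)[C:10]([O-:9])=O)C)cc2cc1)=O`

As drawn, the step is an addition of a proline enamine to an aldehyde.

Read the drawing atom by atom. C5 is the formyl carbon of the substrate, and O7 is its oxygen. C6 and C8 are the two carbons of the double bond in the propanal proline enamine, and N2 sits on C8. The acid group on the proline ring holds H9 on O9. Bonds C5-C6 and O7-H9 form, and H9-O9 breaks.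

The forecaster reasoned that the product would carry separated charges, and that this separation would be the main cost in the gas phase. It reasoned that the proton transfer would have to accompany the new carbon-carbon bond, since a bare alkoxide would be very poor in the gas phase. The forecaster expected a compact cyclic arrangement around the forming bond and the proton bridge between O9 and O7. The forecaster thought that the weak contact from the acid proton and the electron-poor quinolone neighbour would both make C5 more electrophilic. It judged that these effects would favour a fairly early but tight C5-C6 distance, and that the ring of atoms would hold the partners together.

For the proton, the forecaster expected a shared position, close to O7. O7 should be a strong base with alkoxide character, and the carboxylate should gain from the growing iminium charge nearby. As for the energy, the forecaster reasoned that the attraction between two sizable partners would offset much of the intrinsic cost. It expected the transition state to lie near the energy of the separate molecules, on the positive side.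

Now the calculation. Energies and structures come from OrbMol v2, which is a neural network potential. Barriers count from the separate molecules, in gas-phase electronic energy. The Wiberg bond orders stem from GFN2-xTB.

Take the new carbon-carbon bond. The optimised transition state has C5-C6 at 1.92 Å at the saddle point. The guess of 2.00 Å for C5-C6 is 0.08 Å longer than the calculated value. For comparison, the product has C5-C6 measuring 1.57 Å at the path's product end.

Next comes the proton. Toward the aldehyde oxygen, the transition state shows O7-H9 at 1.32 Å at the saddle point. The forecast of 1.25 Å for O7-H9 is 0.07 Å shorter than the calculated value. The product has O7-H9 at 0.98 Å at the path's product end. On the acid side, the computed saddle point has H9-O9 at 1.11 Å at the saddle, and the reactant has an H9-O9 length of 0.98 Å at the start of the path. H9-O9 in the transition structure, 1.11 Å, is shorter than O7-H9, 1.32 Å. The proton thus sits nearer O9, against the forecaster's guess that it would lie close to O7.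

The bonds that form and break carry a bond order of 0.47 for C5-C6 in the transition structure, a bond order of 0.28 for O7-H9 and a bond order of 0.54 for H9-O9. The enamine part of that structure has a bond order of 1.31 for C8-C6 and a bond order of 1.45 for N2-C8. The aldehyde group and the acid group have a bond order of 1.35 for C5-O7 and a bond order of 1.29 for O9-C10.

That leaves the energies. The step as a whole has a -11.9 kcal/mol reaction energy between the separated, relaxed molecules of both sides. For the height of the saddle point, the computation returns a barrier that comes to 3.3 kcal/mol. The blind guess of 2.0 kcal/mol for the barrier lies 1.3 kcal/mol under the calculated value. The path started from one starting conformer. The potential was built to copy ωB97M-V/def2-TZVPD. The energy of the saddle point was lowered by three tenths of a kcal/mol, a correction fitted to DFT on similar steps. The electronic energies include no zero-point energy, and a hydrogen moves in this step.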